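In `CS[C:7](=[S:6])[O:9][CH2:1][C@@H:2](C)C(C)C`, C7 carries a methylthio group, a doubly bonded sulfur, S6, and a singly bonded oxygen, O9. O9 links C7 to the methylene carbon C1, which also bears two hydrogens and C2. C2 carries a methyl group, an isopropyl group and a single hydrogen, H2, so with C1 it has four different substituents and is a stereocentre. The molecule holds no ring. The reaction as drawn is `CS[C:7](=[S:6])[O:9][CH2:1][C@@H:2](C)C(C)C>>CS[C:7]([SH:6])=[O:9].CC(C)[C:2](C)=[CH2:1]`. As drawn, from left to right, this step is a Chugaev elimination.

One molecule enters and two leave. H2 moves from carbon to sulfur: H2-C2 breaks and H2-S6 forms. C1-O9 breaks as well, which parts the fragment around C7 from the carbon chain. C2-C1 rises to a double bond, O9-C7 rises to a double bond, and C7-S6 drops to a single bond. The hydrogens on C1 and those of the methyl and isopropyl groups take no part in the drawn change. At the saddle point the reacting atoms H2, S6, C7, O9, C1 and C2 form a ring of six atoms. The sulfur-containing product is `CS[C:7](=[O:9])[SH:6]`: C7 now bears the methylthio group it started with, a carbonyl oxygen, O9, and a thiol sulfur, S6, carrying H2. The other product is the alkene `[CH2:1]=[C:2](C)C(C)C`, with a terminal methylene at C1 and with the methyl and isopropyl groups on C2, which is no longer a stereocentre.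

Both barriers are electronic energies in the gas phase, counted from the reactant at its lowest located minimum, on geometries from B3LYP-D3(BJ)/def2-SVP. 38.9 kcal/mol at B3LYP/def2-SVP, 37.8 kcal/mol at B3LYP-D3(BJ)/def2-SVP: this step's barrier moves by -1.1 kcal/mol between the two. That move has a median of -0.5 kcal/mol in its class (94 steps computed alike) and runs from -1.6 kcal/mol to +0.8 kcal/mol in eight of ten: this step lies inside that span. The class's median move, -0.5 kcal/mol, is small: what counts on a next step of this class computed alike is the allowance: the barrier at B3LYP/def2-SVP with the median added came within 1.3 kcal/mol of the barrier at B3LYP-D3(BJ)/def2-SVP in eight of ten or more of these steps. On this step itself 38.9 kcal/mol with the median added gives 38.4 kcal/mol, 0.6 kcal/mol from the 37.8 kcal/mol at B3LYP-D3(BJ)/def2-SVP: within that allowance; with nothing added the two barriers lie 1.1 kcal/mol apart; this step is one of the 94 steps counted.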